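I start with the step as drawn: `C/[C:3]([CH-:2][N+:4]#[C:9]c1cccc(C#N)c1)=[N:5]\C1CC1>>C[c:3]1[cH:2][n:4][c:9](-c2cccc(C#N)c2)[n:5]1C1CC1`. C3 carries a methyl group and is double-bonded to N5. N5 carries a cyclopropyl group. C2 holds one hydrogen and the formal negative charge. N4 holds the formal positive charge and is triple-bonded to C9. C9 carries a benzene ring with a cyano group on it. The bond that must form is C9-N5. With it, a five-membered ring closes. C2-C3 rises to a double bond. C3-N5 drops to a single bond, and N4-C9 drops to a double bond. As drawn, from left to right, this step is a ring closure of a C-imidoyl nitrile ylide to an imidazole.

I have the bonds, so now I need numbers. How high is the barrier? How large is the reaction energy? How far does each differ from level to level? I fix the structures first. The saddle point and the minima on both sides were optimised at B3LYP-D3(BJ)/def2-SVP. Every other level is a single point on those structures. Unless the sentence names something else, read every energy as electronic energy at B3LYP-D3(BJ)/def2-SVP in the gas phase and every barrier as measured from the reactant at its lowest located minimum.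

I begin at the level of the optimisation. The calculation gives a 2.3 kcal/mol barrier above the reactant at its lowest located minimum, in electronic energy at B3LYP-D3(BJ)/def2-SVP in the gas phase. For the whole step I write down a -58.7 kcal/mol reaction energy between the reactant and the product, each at its lowest located minimum, in electronic energy at B3LYP-D3(BJ)/def2-SVP in the gas phase. Those two numbers are my baseline.

Now I go through the others, one name at a time. On the same geometries I first read a 3.1 kcal/mol barrier above the reactant at its lowest located minimum, in electronic energy at B3LYP/6-31G(d)//B3LYP-D3(BJ)/def2-SVP in the gas phase. Across the step there is a -55.9 kcal/mol reaction energy between the reactant and the product, each at its lowest located minimum, in electronic energy at B3LYP/6-31G(d)//B3LYP-D3(BJ)/def2-SVP in the gas phase. From B3LYP-D3(BJ)/def2-SVP to B3LYP/6-31G(d)//B3LYP-D3(BJ)/def2-SVP the barrier, counted from the reactant at its lowest located minimum, moves by 0.8 kcal/mol: the two values count as about the same; both barriers are in electronic energy in the gas phase.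

Next I keep the geometries and change the level. I read a 2.0 kcal/mol barrier above the reactant at its lowest located minimum, in electronic energy at B3LYP-D3(BJ)/def2-TZVP//B3LYP-D3(BJ)/def2-SVP in the gas phase. The two ends of the step stand apart by a -56.3 kcal/mol reaction energy between the reactant and the product, each at its lowest located minimum, in electronic energy at B3LYP-D3(BJ)/def2-TZVP//B3LYP-D3(BJ)/def2-SVP in the gas phase. From B3LYP-D3(BJ)/def2-SVP to B3LYP-D3(BJ)/def2-TZVP//B3LYP-D3(BJ)/def2-SVP the barrier, counted from the reactant at its lowest located minimum, moves by 0.3 kcal/mol: the two values count as about the same; both barriers are in electronic energy in the gas phase.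

I move on to another name. Here the saddle point lies at a 2.2 kcal/mol barrier above the reactant at its lowest located minimum, in electronic energy at ωB97X-D/def2-SVP//B3LYP-D3(BJ)/def2-SVP in the gas phase. The step as a whole comes to a -67.7 kcal/mol reaction energy between the reactant and the product, each at its lowest located minimum, in electronic energy at ωB97X-D/def2-SVP//B3LYP-D3(BJ)/def2-SVP in the gas phase. From B3LYP-D3(BJ)/def2-SVP to ωB97X-D/def2-SVP//B3LYP-D3(BJ)/def2-SVP the barrier, counted from the reactant at its lowest located minimum, moves by 0.1 kcal/mol: the two values count as about the same; both barriers are in electronic energy in the gas phase.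

I keep that name and change the basis set. The computed climb is a 2.1 kcal/mol barrier above the reactant at its lowest located minimum, in electronic energy at ωB97X-D/def2-TZVP//B3LYP-D3(BJ)/def2-SVP in the gas phase. For the whole step I note a -65.1 kcal/mol reaction energy between the reactant and the product, each at its lowest located minimum, in electronic energy at ωB97X-D/def2-TZVP//B3LYP-D3(BJ)/def2-SVP in the gas phase. From B3LYP-D3(BJ)/def2-SVP to ωB97X-D/def2-TZVP//B3LYP-D3(BJ)/def2-SVP the barrier, counted from the reactant at its lowest located minimum, moves by 0.2 kcal/mol: the two values count as about the same; both barriers are in electronic energy in the gas phase.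

One name remains. On the same geometries the saddle point stands at a 2.4 kcal/mol barrier above the reactant at its lowest located minimum, in electronic energy at M06-2X/6-311+G(d,p)//B3LYP-D3(BJ)/def2-SVP in the gas phase. The step ends with a -65.5 kcal/mol reaction energy between the reactant and the product, each at its lowest located minimum, in electronic energy at M06-2X/6-311+G(d,p)//B3LYP-D3(BJ)/def2-SVP in the gas phase. From B3LYP-D3(BJ)/def2-SVP to M06-2X/6-311+G(d,p)//B3LYP-D3(BJ)/def2-SVP the barrier, counted from the reactant at its lowest located minimum, moves by 0.1 kcal/mol: the two values count as about the same; both barriers are in electronic energy in the gas phase.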